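Start with the groups around the reacting atoms, as you see them in this drawing: `O=[C:9]1[C@H:8]2[CH:10]=[C:6](C(F)(F)F)[C@@H:7]([O:11]1)[C:3](c1cccs1)=[CH:2]2>>O=[C:9]=[O:11].FC(F)(F)[c:6]1[cH:10][cH:8][cH:2][c:3](-c2cccs2)[cH:7]1`. What sits on C7? One hydrogen, the ring oxygen O11, and two alkene carbons, C6 and C3. C6 carries the trifluoromethyl group, and C3 carries a thiophene ring, bonded through a carbon next to its sulfur. Both of these substituents stand on atoms right beside C7. And C8? It has one hydrogen, the carbonyl carbon C9, and two alkene carbons, C10 and C2, each of which carries one hydrogen and nothing else. C9 holds the exocyclic carbonyl oxygen and is joined to O11, and this closes the lactone bridge from C8 to C7. You are looking at a bicyclic skeleton with C7 and C8 as its bridgeheads and three bridges between them: C6 and C10, C3 and C2, O11 and C9. The step drawn here, read from left to right, is a retro-Diels-Alder loss of carbon dioxide from the bicyclic adduct of a 2-pyrone and an alkyne. What leaves, and what stays? The bridge of O11 and C9 leaves with the carbonyl oxygen as `O=[C:9]=[O:11]`. For that, two bonds break: C8-C9 and C7-O11. No bond forms between atoms that were unbonded. O11-C9 rises to a double bond, and C9 then has two carbon-oxygen double bonds. And the six carbons that stay? C7, C6, C10, C8, C2 and C3 already form a six-membered ring in the reactant, and that ring becomes the benzene ring of `FC(F)(F)[c:6]1[cH:10][cH:8][cH:2][c:3](-c2cccs2)[cH:7]1`. C8-C10, C8-C2, C6-C7 and C7-C3 are single bonds as drawn in the reactant, and each gains double-bond character. C10-C6 and C2-C3, the two drawn double bonds, become ring bonds of the benzene. Where do the groups end up? The trifluoromethyl group stays on C6 and the thiophene ring stays on C3, and C7, a ring carbon with its one hydrogen, stands between them. C10, C8 and C2 are three neighbouring ring carbons, each with its hydrogen. How far a bond has come means the share that it has made of its change in Wiberg bond order between the path's two ends; energies are electronic, at B3LYP-D3(BJ)/def2-SVP, in the gas phase, counted from the minimum at the reactant end of the path. 16.7 kcal/mol is the barrier, -51.5 kcal/mol the reaction energy. The saddle point has C8-C9 at 1.78 Å (bond order 0.61) and C7-O11 at 1.90 Å (bond order 0.47). 41%: so far, on the mean, the two breaking bonds have come at the saddle point; over 372 steps of the class, computed alike, the median is 39%, and the middle eight tenths run from 36% to 41%: this step lies at the upper edge of that span, within a point of its end. Cut in two at their median reaction energy, -53.4 kcal/mol, these steps stand so: the more downhill half has its saddle points at a median of 39%, the other half at 39%: within a point of each other: in this class the two halves do not part; this step is of the less downhill half. Three classes, computed alike and ordered by their median reaction energies, each with that median and, behind it, the median of how far the bonds have come at its saddle points: this step's own class, 372 steps: -53.4 kcal/mol, 39%; 66 steps of the kind a 1,3-dipolar cycloaddition of a nitrile sulfide to a carbonyl group: -23.5 kcal/mol, 32%; 181 steps of the kind a 1,3-silyl shift of an allylsilane: +4.2 kcal/mol, 51%. In 0 of every 100 steps of this step's class the bond that stands in C8-C9's place is further along at the saddle point than the one in C7-O11's, in 83 the other way round; in 17 the two are level or no call can be made; in this step C7-O11 is the further along. On a next step of this step's class allow for 3 points to either side of the class's median: eight of ten or more of its steps lie within that. At the more reliable ωB97M-V/def2-TZVP the median reaction energy for the 1,3-dipolar cycloaddition of a nitrile sulfide to a carbonyl group would be about -36 kcal/mol in place of -23.5 kcal/mol.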